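`COC(=O)[N-:8][N+:2](C)=[CH2:5].Br[C:7]#[CH:9]>>COC(=O)[N:8]1[N:2](C)[CH2:5][CH:9]=[C:7]1Br`

`CCC(=O)[N-:8][N+:2](C)=[CH2:5].Br[C:7]#[CH:9]>>CCC(=O)[N:8]1[N:2](C)[CH2:5][CH:9]=[C:7]1Br`

As drawn, from left to right, either reaction is a 1,3-dipolar cycloaddition of an azomethine imine to an alkyne.

One thing differs between the two drawings: the methoxy member carries a methoxy group on the carbonyl carbon, and the ethyl member carries an ethyl group there. That carbonyl carbon is bonded to N8, a reacting atom, and gains no bond itself. The changed group sits on it, two bonds away from N8. Everything else is shared.

The azomethine imine, in either member: C5 is a methylene end, double-bonded to N2. N2 has a formal positive charge and a methyl group, and is joined to N8, which has the formal negative charge and the acyl group. The partner in both is bromoacetylene: C7 bears the bromine, C9 the hydrogen, with a triple bond between them.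

Two bonds form: C5-C9 and N8-C7. Nothing breaks outright: C5-N2 drops to a single bond and C9-C7 drops to a double bond.

Each product is a neutral five-membered ring with two neighbouring nitrogens and three carbons. Going round it: N8, N2, C5, C9, C7. Bromine stays on C7, C5 is now a ring methylene, N2 keeps its methyl and N8 keeps its acyl group.

Both media are asked on one set of geometries, optimised in the gas phase; gaps of 1.0 kcal/mol or less are left uncalled; the barriers are told in electronic energy, all of them at B3LYP-D3(BJ)/def2-SVP; for either member a barrier is the height above the separated molecules.

The barriers in the gas phase are 5.1 kcal/mol for the methoxy member and 6.5 kcal/mol for the ethyl member; between the two lies a gap of 1.4 kcal/mol, the methoxy member being the lower.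

In a conductor-like polarizable continuum model of toluene, the methoxy member has a barrier of 6.3 kcal/mol and the ethyl member one of 7.4 kcal/mol, a gap of 1.1 kcal/mol with the methoxy member as the lower.

Set against the gas phase, the conductor-like model of toluene moves the methoxy member's barrier by +1.2 kcal/mol and the ethyl member's by +0.9 kcal/mol; the gap between the two, counted as the ethyl member's barrier less the methoxy member's, changes from +1.4 kcal/mol to +1.1 kcal/mol, by 0.3 kcal/mol.

With 57 pairs of 70 reactions of this class counted, the sizes of the moves have these medians: 1.3 kcal/mol for a barrier, 0.2 kcal/mol for a gap; for eight of ten gaps the move is 0.5 kcal/mol or less; of the 42 pairs whose gap is called in the gas phase, the order is kept in the conductor-like model of toluene by 38, turned round by none and too close to call for 4; the count holds this pair too.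

As for a further pair of this class, the estimate of the gap in the conductor-like model of toluene is the gap in the gas phase, to within 0.5 kcal/mol in eight cases of ten; against a gap's 0.2 kcal/mol, a barrier's own median move is 1.3 kcal/mol: twice as much or more; how true the continuum model is lies outside these numbers.

Worked on this pair: a move of 0.3 kcal/mol, within the 0.5 kcal/mol that eight of ten keep; and the order stands: the lower barrier is the methoxy member's in the gas phase and in the conductor-like model of toluene.

How often such an estimate holds was counted on some computed cases of the class; for further cases it may hold less often.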